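`COC[C:7](=[O:2])[C:3](C)(C)[B:9](OC)OC`

Two methyl groups sit on C3, two methoxy groups on B9 and a methoxymethyl group on C7 in the reaction `COC[C:7](=[O:2])[C:3](C)(C)[B:9](OC)OC>>COC[C:7]([O:2][B:9](OC)OC)=[C:3](C)C`.

The step drawn here, read from left to right, is a 1,3-shift of boron from carbon to oxygen in an alpha-boryl ketone.

What is the starting molecule? The reactant `COC[C:7](=[O:2])[C:3](C)(C)[B:9](OC)OC` is a ketone with C7 as its carbonyl carbon and O2 as its carbonyl oxygen. Its neighbour C3 is a quaternary carbon that carries no hydrogen, and its fourth bond goes to B9. Boron here has three neighbours: C3 and two oxygens. The atoms C3, C7 and O2 form a chain, with boron bonded at the carbon end.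

Which bonds change? At the oxygen end of that chain, B9-O2 forms, while B9-C3 breaks. Within the chain, C3-C7 rises to a double bond, and C7-O2 drops to a single bond.

What is new in the product? In `COC[C:7]([O:2][B:9](OC)OC)=[C:3](C)C`, B9 bears three oxygens, and O2 links it to C7. C3 is now an alkene carbon, joined by the new double bond to C7.

Barriers from the reactant at its lowest located minimum, in electronic energy, in the gas phase, on geometries optimised at B3LYP-D3(BJ)/def2-SVP.

Between B3LYP-D3(BJ)/def2-SVP and B3LYP-D3(BJ)/def2-TZVP this step's barrier moves by +2.0 kcal/mol: from 25.2 kcal/mol to 27.2 kcal/mol.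

For that change the class's median is +1.4 kcal/mol over 65 steps computed alike; eight of ten lie between +0.7 kcal/mol and +1.7 kcal/mol; this step lies over the upper end of that span.

An estimate for a next step of the class computed alike: its barrier at B3LYP-D3(BJ)/def2-SVP and the class's median on top, 0.7 kcal/mol either way, for the barrier at B3LYP-D3(BJ)/def2-TZVP; eight of ten or more of the counted steps bear that out.

Taken as it is, this step's barrier at B3LYP-D3(BJ)/def2-SVP misses the one at B3LYP-D3(BJ)/def2-TZVP by 2.0 kcal/mol; with the median added it reads 26.6 kcal/mol and misses by 0.6 kcal/mol: within the allowance; the allowance is the greater distance from the median to an end of the span, so a step past the end nearer the median may still lie within it.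

This step is one of the 65 steps counted.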